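Which groups sit on the reacting atoms of `C/[N:3]=[N+:5](\C)[N-:6]c1c(F)c(F)c(F)c(F)c1F.Cl[C:4]#[CH:9]>>C[N:3]1[N:5](C)[N:6](c2c(F)c(F)c(F)c(F)c2F)[C:4](Cl)=[CH:9]1`?

The step drawn here, read from left to right, is a 1,3-dipolar cycloaddition of an azimine to an alkyne.

What does the azimine carry? It is a chain of three nitrogens, N3, N5 and N6. N3 bears a methyl group and is drawn with a double bond to N5. N5, the middle atom, bears another methyl group and a formal positive charge. N6 bears the formal negative charge and a pentafluorophenyl group, a benzene ring with fluorine on each of the five carbons that are free. The two ends of the chain therefore differ: a methyl group on N3, an aryl group on N6.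

What does the alkyne carry? It has two carbons, C4 and C9, joined by a triple bond. C4 bears chlorine and C9 bears hydrogen, so this molecule also has two different ends.

Which atoms of the two molecules join? Two bonds form. N3-C9 links the methyl-bearing end of the chain to the hydrogen-bearing carbon. N6-C4 links the aryl-bearing end of the chain to the chlorine-bearing carbon. In the same step, N3-N5 drops to a single bond, and C4-C9 drops from a triple to a double bond.

What is new in the product? A ring closes through N3, N5, N6, C4 and C9, and the formal charges on N5 and N6 are gone. The one double bond of the ring lies between C4, with its chlorine, and C9, with its hydrogen.

B3LYP-D3(BJ)/def2-SVP, gas phase, for energies, geometries and harmonic frequencies alike; in this class two molecules meet at the saddle point, and both barriers count from the separated molecules.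

Vibrations keep half a quantum each even at absolute zero: the zero-point energy; its change on the way to the saddle point goes into the barrier.

12.5 kcal/mol in electronic energy, 13.3 kcal/mol with zero-point energy: a correction of +0.8 kcal/mol.

338 reactions counted for the class: a median correction of +1.0 kcal/mol, four in five between +0.7 kcal/mol and +1.3 kcal/mol.

Adding 1.0 kcal/mol to the electronic barrier of each of these reactions gave the one with zero-point energy to within 0.3 kcal/mol in at least four cases in five: the margin to keep.

For this reaction the sum is 13.5 kcal/mol, the computed barrier 13.3 kcal/mol: a gap of 0.2 kcal/mol, inside the margin.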